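A furan ring sits on a carbon of the small ring in this reaction: `c1coc([C@@H:9]2[CH:2]=[CH:8][S:3]2)c1>>c1coc(/[CH:9]=[CH:2]/[CH:8]=[S:3])c1`. The left side has a four-membered ring. C9 carries the furan ring and one hydrogen, and it is bonded to S3 and C2. C2 and C8 share the ring's double bond, and C8 is bonded to S3. On the right the ring is open: S3-C9 breaks, C2-C9 rises to a double bond, C8-C2 drops to a single bond and S3-C8 rises to a double bond. The furan ring stays on C9, at one end of an open chain, and sulfur stands at the other end. As drawn, from left to right, this step is a four-electron ring opening of a 2H-thiete.

A chemist who plans around this step asks two plain things. How high is the barrier? And which barrier is meant: what happens to the number when the kind of energy changes, when the method changes, when a solvent comes in? All the numbers that come now belong to one and the same saddle point.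

To fix the terms, what follows is electronic energy at ωB97M-V/def2-TZVP on geometries from B3LYP-D3(BJ)/def2-SVP in the gas phase, with each barrier counted from the reactant at its lowest located minimum, wherever nothing else is named. The ring has to get over a 20.2 kcal/mol barrier at ωB97M-V/def2-TZVP//B3LYP-D3(BJ)/def2-SVP in the gas phase, in electronic energy, above the reactant at its lowest located minimum in the calculation.

Kinds of energy make a ladder, and bare electronic energy is its first rung. The next rung gives a 19.5 kcal/mol barrier at ωB97M-V/def2-TZVP//B3LYP-D3(BJ)/def2-SVP in the gas phase, in electronic energy with zero-point energy, above the reactant at its lowest located minimum. The rung after that gives a 19.3 kcal/mol barrier at ωB97M-V/def2-TZVP//B3LYP-D3(BJ)/def2-SVP in the gas phase, in enthalpy, above the reactant at its lowest located minimum. The free-energy rung gives a 19.8 kcal/mol barrier at ωB97M-V/def2-TZVP//B3LYP-D3(BJ)/def2-SVP in the gas phase, in free energy (harmonic, 1 atm), above the reactant at its lowest located minimum. One more rung concerns the soft vibrations. The treatment of low modes after Grimme gives each vibration an entropy somewhere between that of a harmonic oscillator and that of a free rotor, the nearer to the rotor the softer the vibration, and it leaves zero-point energy and enthalpy harmonic. That treatment leads to a 19.6 kcal/mol barrier at ωB97M-V/def2-TZVP//B3LYP-D3(BJ)/def2-SVP in the gas phase, in free energy (low modes after Grimme, 1 atm), above the reactant at its lowest located minimum. The last rung is the standard state. Changing it gives a 19.8 kcal/mol barrier at ωB97M-V/def2-TZVP//B3LYP-D3(BJ)/def2-SVP in the gas phase, in free energy (harmonic, 1 M), above the reactant at its lowest located minimum, and the low-mode treatment gives a 19.6 kcal/mol barrier at ωB97M-V/def2-TZVP//B3LYP-D3(BJ)/def2-SVP in the gas phase, in free energy (low modes after Grimme, 1 M), above the reactant at its lowest located minimum.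

Now the method, on the same structures. Keeping the structures of the saddle point and of the minima on both sides as B3LYP-D3(BJ)/def2-SVP gave them, the barrier in electronic energy above the reactant at its lowest located minimum in the gas phase is 11.7 kcal/mol at B3LYP-D3(BJ)/def2-SVP, 18.5 kcal/mol at M06-2X/6-311+G(d,p), 19.3 kcal/mol at M06-2X/def2-TZVP, 19.4 kcal/mol at ωB97X-D/def2-TZVP and 20.2 kcal/mol at ωB97M-V/def2-TZVP. Set against the method that made the geometries, from B3LYP-D3(BJ)/def2-SVP to M06-2X/6-311+G(d,p)//B3LYP-D3(BJ)/def2-SVP the barrier, counted from the reactant at its lowest located minimum, rises by 6.8 kcal/mol; both barriers are in electronic energy in the gas phase. In the next comparison, from B3LYP-D3(BJ)/def2-SVP to M06-2X/def2-TZVP//B3LYP-D3(BJ)/def2-SVP the barrier, counted from the reactant at its lowest located minimum, rises by 7.6 kcal/mol; both barriers are in electronic energy in the gas phase. And in the third, from B3LYP-D3(BJ)/def2-SVP to ωB97X-D/def2-TZVP//B3LYP-D3(BJ)/def2-SVP the barrier, counted from the reactant at its lowest located minimum, rises by 7.7 kcal/mol; both barriers are in electronic energy in the gas phase.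

Solvent comes in last. For toluene, at B3LYP-D3(BJ)/def2-SVP, in electronic energy, a conductor-like polarizable continuum model of toluene in place of the gas phase lowers the barrier, counted from the reactant at its lowest located minimum, by 1.3 kcal/mol, and at B3LYP-D3(BJ)/def2-SVP, in electronic energy, the SMD (solvation model based on density) continuum model of toluene in place of the gas phase lowers the barrier, counted from the reactant at its lowest located minimum, by 1.4 kcal/mol. For acetonitrile, at B3LYP-D3(BJ)/def2-SVP, in electronic energy, a conductor-like polarizable continuum model of acetonitrile in place of the gas phase lowers the barrier, counted from the reactant at its lowest located minimum, by 2.7 kcal/mol, and at B3LYP-D3(BJ)/def2-SVP, in electronic energy, the SMD (solvation model based on density) continuum model of acetonitrile in place of the gas phase lowers the barrier, counted from the reactant at its lowest located minimum, by 2.7 kcal/mol.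

Where does the step lead? The step has a reaction energy of -8.1 kcal/mol at ωB97M-V/def2-TZVP//B3LYP-D3(BJ)/def2-SVP in the gas phase, in electronic energy, between the minima at the two ends of the path. The step also shows a reaction energy of -17.0 kcal/mol at B3LYP-D3(BJ)/def2-SVP in the gas phase, in electronic energy, between the minima at the two ends of the path.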